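A: The bonds to make and break can be read from `CCC[C:2]#[C:7][CH2:4][N+:5](C)(C)[O-:3]>>CCC[C:2](=[C:7]=[CH2:4])[O:3][N:5](C)C`: C2-O3 forms and C4-N5 breaks.

B: The step drawn here, read from left to right, is a [2,3] shift of propargylamine N-oxides to O-allenyl hydroxylamines.

A: O3 carries the negative formal charge and N5 the positive one, with two methyl groups on N5. C4 is the methylene between N5 and the alkyne carbon C7. C2, the other alkyne carbon, bears the propyl chain. In the drawing, C2-C7 goes from a triple to a double bond and C7-C4 rises to a double bond, which gives the allene.

B: Between O3 and C2 stand N5, C4 and C7. How close has O3 come to C2 when N5 is leaving C4?

A: The saddle point has 2.17 Å for C2-O3 and 2.02 Å for C4-N5 at the transition state. The two ends of the path have a C4-N5 distance of 1.54 Å at the reactant end of the path and a C2-O3 distance of 1.38 Å at the product end of the path.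

B: How far has each bond come, then, and which one is further on?

A: Bond orders are Wiberg bond orders in the IAO basis and charges are IAO charges, at B3LYP-D3(BJ)/def2-SVP. C2-O3 has made 24% of its change in bond order at the transition state, and C4-N5 has made 49% of its change in bond order. At the transition state, C4-N5 is further along than C2-O3. This is an early transition state.

B: And the carbon chain between them?

A: The saddle point carries a bond order of 1.36 for C7-C4 at the transition state and a bond order of 2.43 for C2-C7.

B: Does O3 lose negative charge on its way to C2?

A: The calculation has -0.71 e on O3 at the reactant end of the path and -0.51 e on O3 at the transition state. At the other end of the new bond stand -0.03 e on C2 at the reactant end of the path and 0.06 e on C2 at the transition state.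

B: How high is the climb?

A: Unless the sentence names something else, read every energy as electronic energy at ωB97M-V/def2-TZVP on geometries from B3LYP-D3(BJ)/def2-SVP in the gas phase and every barrier as measured from the reactant at its lowest located minimum. The calculation gives a 23.0 kcal/mol barrier at ωB97M-V/def2-TZVP//B3LYP-D3(BJ)/def2-SVP in the gas phase, in electronic energy, above the reactant at its lowest located minimum.

B: And where does the step end?

A: The path closes with a -12.7 kcal/mol reaction energy at ωB97M-V/def2-TZVP//B3LYP-D3(BJ)/def2-SVP in the gas phase, in electronic energy, between the reactant and the product, each at its lowest located minimum.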